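`CC(=O)[C:1]1=[C:5](C(C)(C)C)[O:3][C:8](=[O:7])[C:4]1=[O:10]>>CC(=O)[C:1]([C:5](C(C)(C)C)=[O:3])=[C:4]=[O:10].[C-:8]#[O+:7]`

`CC(C)(C)[C:5]1=[C:1](C(F)F)[C:4](=[O:10])[C:8](=[O:7])[O:3]1>>CC(C)(C)[C:5]([C:1](C(F)F)=[C:4]=[O:10])=[O:3].[C-:8]#[O+:7]`

Each of the two reactions drawn here, read from left to right, is a loss of carbon monoxide from a furan-2,3-dione to an alpha-oxoketene.

The acetyl member carries an acetyl group on C1, and the difluoromethyl member carries a difluoromethyl group on the same atom; every other atom of the two reactants is the same. Each reactant is a five-membered ring of four carbon atoms and one oxygen atom. Around the ring, C1 is double-bonded to C5, and C5 bears a tert-butyl group and is joined to the ring oxygen O3. O3 is joined to the carbonyl carbon C8, which carries O7, and C8 is joined to the carbonyl carbon C4, which carries O10 and closes the ring onto C1. Two ring bonds break in both reactions: O3-C8 and C8-C4. Between atoms that were apart, none forms. C8 and O7 leave as carbon monoxide. As the ring opens, O3-C5 rises to a double bond, C1-C5 drops to a single bond, C4-C1 rises to a double bond, and C8-O7 rises to a triple bond. The changed group stands on C1, an atom of neither broken bond; C1 is bonded directly to C4, an end of the bond C8-C4, and to C5. In the open-chain ketene, C1 holds the changed group and the carbonyl carbon C5 with its tert-butyl group, and C4 is the ketene carbon that bears O10.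

A gap is called only where it is larger than 1.0 kcal/mol; either member's barrier starts from the reactant at its lowest located minimum; the barriers are given in electronic energy, in the gas phase; both levels use one set of geometries, optimised at B3LYP-D3(BJ)/def2-SVP.

At M06-2X/def2-TZVP the calculation gives 32.2 kcal/mol for the acetyl member and 33.8 kcal/mol for the difluoromethyl member: the two lie 1.6 kcal/mol apart, and the acetyl member has the lower barrier.

At ωB97M-V/def2-TZVP the barrier is 31.7 kcal/mol for the acetyl member and 33.1 kcal/mol for the difluoromethyl member; the gap is 1.4 kcal/mol, and the lower barrier is the acetyl member's.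

The barriers move by -0.5 kcal/mol for the acetyl member and by -0.7 kcal/mol for the difluoromethyl member between M06-2X/def2-TZVP and ωB97M-V/def2-TZVP; the gap between the two, counted as the difluoromethyl member's barrier less the acetyl member's, changes from +1.6 kcal/mol to +1.4 kcal/mol, by 0.2 kcal/mol.

Taking the counted pairs of the class together, 365 pairs of 258 reactions, the median size of a barrier's move is 1.2 kcal/mol, that of a gap's move 0.2 kcal/mol; 0.6 kcal/mol or less is the move of eight gaps in ten; where the gap is called at M06-2X/def2-TZVP, in 208 pairs, the order holds at ωB97M-V/def2-TZVP in 196, turns in none and is too close to call in 12; this pair is among those counted.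

With a further pair of the class in view, take the gap at M06-2X/def2-TZVP as the estimate of the gap at ωB97M-V/def2-TZVP, usually to within 0.6 kcal/mol; a single barrier is another matter: its median move, 1.2 kcal/mol, is at least twice the gap's, 0.2 kcal/mol; these numbers are on the change of level alone, not on how true either level is.

Here the gap moves by 0.2 kcal/mol, which is within the allowance of 0.6 kcal/mol; the pair's order holds: the acetyl member has the lower barrier at M06-2X/def2-TZVP and at ωB97M-V/def2-TZVP.

How often such an estimate holds was counted on some computed cases of the class; for further cases it may hold less often.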